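`c1ccc([C:6]#[N+:1][CH2-:2])cc1.Fc1ccc([C:7]#[CH:4])cc1>>Fc1ccc([C:7]2=[CH:4][C:6](c3ccccc3)=[N:1][CH2:2]2)cc1`

`c1ccc([C:6]#[N+:1][CH2-:2])cc1.c1ccc([C:7]#[CH:4])nc1>>c1ccc([C:6]2=[N:1][CH2:2][C:7](c3ccccn3)=[CH:4]2)cc1`

The two reactions shown share their class: either one, taken from left to right as drawn, is a 1,3-dipolar cycloaddition of a nitrile ylide to an alkyne.

Both the 4-fluorophenyl member and the 2-pyridyl member have the same nitrile ylide on the left-hand side. It is a three-atom chain of C6, N1 and C2: C6 bears a phenyl group and is joined to N1 by a carbon-nitrogen triple bond, N1 bears a formal positive charge, and the methylene end C2 bears a formal negative charge. The partner on the left-hand side of each member is a terminal alkyne with the triple bond C4-C7, where C4 bears hydrogen and C7 bears the ring substituent. The right-hand side of each member is a single molecule with a five-membered ring of C2, N1, C6, C4 and C7. Two new bonds stand in that ring, C6-C4 and C2-C7. C4-C7 is a double bond there, the carbon-nitrogen bond at C6 is also a double bond, and both formal charges are gone. Every pair of atoms bonded on the left-hand side is still bonded on the right-hand side; what is gone is one of the three bonds in each triple bond. The one group that is changed is the substituent on C7: a 4-fluorophenyl group in the 4-fluorophenyl member, a 2-pyridyl group in the 2-pyridyl member. On both sides of each reaction it stands directly on C7, an atom whose bonds change. The fluorine stands at the ring position opposite the carbon bound to C7, and the pyridine nitrogen stands next to that carbon.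

Either member's reaction energy is a difference between the separate, relaxed molecules of the two sides: right-hand side less left-hand side; the four numbers rest on the structures optimised at B3LYP-D3(BJ)/def2-SVP; which member has the lower, that is the more negative, reaction energy is said only for differences above 1.0 kcal/mol; the reaction energies compared are electronic ones, for the gas phase. At M06-2X/def2-TZVP the reaction energy of the 4-fluorophenyl member is -92.3 kcal/mol and that of the 2-pyridyl member -95.8 kcal/mol: a difference of 3.5 kcal/mol, and the 2-pyridyl member lies lower. The 4-fluorophenyl member's reaction energy at ωB97M-V/def2-TZVP amounts to -96.8 kcal/mol, the 2-pyridyl member's to -100.2 kcal/mol; the difference comes to 3.4 kcal/mol, and the lower value belongs to the 2-pyridyl member. The 2-pyridyl member's reaction energy less the 4-fluorophenyl member's equals the energy of an exchange on paper, in which the 2-pyridyl member's reaction runs forwards and the 4-fluorophenyl member's backwards. Between M06-2X/def2-TZVP and ωB97M-V/def2-TZVP the shifts in reaction energy are -4.5 kcal/mol for the 4-fluorophenyl member, -4.4 kcal/mol for the 2-pyridyl member; the difference reads -3.5 kcal/mol at M06-2X/def2-TZVP and -3.4 kcal/mol at ωB97M-V/def2-TZVP and so changes by 0.1 kcal/mol. The count for this class covers 330 pairs built from 305 reactions: a pair's difference changes by a median of 0.2 kcal/mol, against 4.7 kcal/mol for a reaction energy alone, both as sizes; in eight pairs out of ten the change is 0.5 kcal/mol or less; ranking is possible at M06-2X/def2-TZVP for 187 pairs: at ωB97M-V/def2-TZVP the ranking comes out the same in 174, opposite in none, too close to call in 13; this pair is one of the pairs counted for the class. For one more pair from the class, the difference at M06-2X/def2-TZVP is kept as the estimate at ωB97M-V/def2-TZVP, with 0.5 kcal/mol either way covering eight cases out of ten; the ranking is kept in 174 of 187 ranked pairs; for a single reaction energy the median shift is 4.7 kcal/mol: at least twice a difference's 0.2 kcal/mol; the accuracy of either level is not what these counts test. This pair's own difference changes by 0.1 kcal/mol between the two settings, within the rule's 0.5 kcal/mol; the ranking is the same both times: the 2-pyridyl member lies lower at M06-2X/def2-TZVP and at ωB97M-V/def2-TZVP.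

How often such an estimate holds was counted on some computed cases of the class; for further cases it may hold less often.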